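The propyl member: `[BH3-:5][NH3+:9].CCC[N:7]=[C:1](C)C>>[BH2:5][NH2:9].CCC[NH:7][CH:1](C)C`. The 3-fluorophenyl member: `[BH3-:5][NH3+:9].C[C:1](C)=[N:7]c1cccc(F)c1>>[BH2:5][NH2:9].C[CH:1](C)[NH:7]c1cccc(F)c1`. Taken from left to right as drawn, each of the two reactions is a transfer of two hydrogens from an amine borane to an imine.

In both members the left-hand side holds the same amine borane, with H5 on B5 and H9 on N9, a formal negative charge on B5 and a formal positive charge on N9. Beside it stands an imine with a double bond between C1 and N7. The right-hand side of each reaction holds a neutral molecule of B5 and N9, each of these atoms bearing two hydrogens, and a secondary amine. The amine has two bonds that the left-hand side lacks: H9-N7 forms and H5-C1 forms. Two bonds of the left-hand side are gone: H9-N9 breaks and B5-H5 breaks. C1-N7 drops to a single bond. The one group that is changed stands on N7. The propyl member has an unbranched chain of three carbons there, bonded through its end carbon. The 3-fluorophenyl member has a benzene ring there, bonded through one ring carbon, with fluorine in the meta position to that carbon. On both sides of each reaction the group sits directly on N7, an atom whose bonds change, and N7 separates it from C1. The fluorine stands further off, on the ring.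

Only the level changes; the reaction energies stay electronic and in the gas phase; reaction energies are ranked with their signs, the more negative being the lower, and not ranked at 1.0 kcal/mol or less apart; for both members the reaction energy is taken between the separate, relaxed molecules of the two sides, right-hand side less left-hand side; the same structures, those optimised at B3LYP-D3(BJ)/def2-SVP, are used at both levels. Taken at B3LYP/def2-SVP, the reaction energy is -25.6 kcal/mol in the propyl member's case and -29.3 kcal/mol in the 3-fluorophenyl member's, so that the 3-fluorophenyl member lies 3.7 kcal/mol lower. The propyl member's reaction energy at B3LYP-D3(BJ)/def2-SVP amounts to -26.0 kcal/mol, the 3-fluorophenyl member's to -29.6 kcal/mol; the difference comes to 3.6 kcal/mol, and the lower value belongs to the 3-fluorophenyl member. Subtracting the propyl member's reaction energy from the 3-fluorophenyl member's gives the energy of a formal exchange: the 3-fluorophenyl member's reaction forwards, the propyl member's backwards. The shifts from B3LYP/def2-SVP to B3LYP-D3(BJ)/def2-SVP are -0.4 kcal/mol (the propyl member) and -0.3 kcal/mol (the 3-fluorophenyl member); the difference was -3.7 kcal/mol and becomes -3.6 kcal/mol: a change of 0.1 kcal/mol. Within the class (152 counted pairs from 126 reactions), the median shift of a reaction energy is 0.3 kcal/mol in size, the median change of a difference 0.2 kcal/mol; eight in ten differences change by 0.7 kcal/mol or less; a lower member is named at B3LYP/def2-SVP in 98 pairs; at B3LYP-D3(BJ)/def2-SVP that member stays lower in 90, gives way in none, and the call is too close in 8; the pairs counted for the class include this pair. For a pair of the class that was not counted, estimate the difference at B3LYP-D3(BJ)/def2-SVP by the one at B3LYP/def2-SVP; eight times out of ten the two lie within 0.7 kcal/mol; the lower member stays the lower in 90 of 98 pairs that can be ranked; single reaction energies are shifted more, but less than twice as much: 0.3 kcal/mol against 0.2 kcal/mol in the median; the counts compare one setting with the other and give no verdict on either level. The rule, applied to this pair, misses by 0.1 kcal/mol, within the 0.7 kcal/mol allowed; the 3-fluorophenyl member stays the lower member, at B3LYP/def2-SVP and at B3LYP-D3(BJ)/def2-SVP.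

How often such an estimate holds was counted on some computed cases of the class; for further cases it may hold less often.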